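Methyl member: `C[N:9]=[N+:1]=[N-:5].NC(=O)[CH:2]=[CH2:3]>>C[N:9]1[N:1]=[N:5][C@H:2](C(N)=O)[CH2:3]1`

Isopropyl member: `CC(C)[N:9]=[N+:1]=[N-:5].NC(=O)[CH:2]=[CH2:3]>>CC(C)[N:9]1[N:1]=[N:5][C@H:2](C(N)=O)[CH2:3]1`

Read from left to right, both reactions drawn here are of one class: each is a 1,3-dipolar cycloaddition of an azide to an alkene.

The single change: the group on N9, methyl in the methyl member and isopropyl in the isopropyl member. N9 gains a bond in the reaction, so the changed group sits directly on a reacting atom. Everything else in the two drawings is identical.

Now the molecules. Each member starts from an alkyl azide, a chain of three nitrogens, N9, N1 and N5, with a formal plus charge on N1 and a formal minus charge on N5. The partner is the same in both: acrylamide, whose alkene carbons are C2 and C3. C3 is the bare methylene end, and C2 carries the primary amide group.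

Bond changes, for both members at once: two bonds form, N9-C3 and N5-C2. No bond breaks outright. N9-N1 drops to a single bond, and so does C3-C2.

Each product is a five-membered ring, a triazoline, running N9, N1, N5, C2, C3. A double bond joins N1 and N5, and the formal charges are gone. The changed group stays on N9, the amide group is on C2, a stereocentre as drawn, and C3 is a ring methylene between C2 and N9.

Each structure is the one optimised at B3LYP-D3(BJ)/def2-SVP, whatever the level of its energy; the kind of energy and the medium stay the same throughout: electronic energy, in the gas phase; the zero of both barriers is the separated molecules; two barriers that lie 1.0 kcal/mol or less apart count as too close to call.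

At B3LYP-D3(BJ)/def2-SVP the calculation gives 9.0 kcal/mol for the methyl member and 7.3 kcal/mol for the isopropyl member: the two lie 1.7 kcal/mol apart, and the isopropyl member has the lower barrier.

The methyl member comes to a barrier of 14.2 kcal/mol at ωB97M-V/def2-TZVP, the isopropyl member to one of 13.4 kcal/mol; with 0.8 kcal/mol between the two, the barriers are too close to call.

Set against B3LYP-D3(BJ)/def2-SVP, ωB97M-V/def2-TZVP moves the methyl member's barrier by +5.2 kcal/mol and the isopropyl member's by +6.1 kcal/mol; the gap, the isopropyl member's barrier less the methyl member's, goes from -1.7 kcal/mol to -0.8 kcal/mol: a move of 0.9 kcal/mol.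

With 490 pairs of 505 reactions of this class counted, the sizes of the moves have these medians: 6.2 kcal/mol for a barrier, 0.4 kcal/mol for a gap; for eight of ten gaps the move is 0.8 kcal/mol or less; counted over the 278 pairs whose gap is called at B3LYP-D3(BJ)/def2-SVP: the same order at ωB97M-V/def2-TZVP in 240, the other order in none, too close to call in 38; this pair is among those counted.

Where a further pair of the class comes in, carry the gap over from B3LYP-D3(BJ)/def2-SVP to ωB97M-V/def2-TZVP unchanged and allow 0.8 kcal/mol, which covers eight cases of ten; the barriers themselves move at least twice as far: 6.2 kcal/mol in the median against 0.4 kcal/mol; how true either level is lies outside these numbers.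

Worked on this pair: a move of 0.9 kcal/mol, beyond the allowance of 0.8 kcal/mol; the order of the two is called at B3LYP-D3(BJ)/def2-SVP and too close to call at ωB97M-V/def2-TZVP.

How often such an estimate holds was counted on some computed cases of the class; for further cases it may hold less often.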